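Start with the drawn reactant, `OCCO/[CH:4]=[N:5]/[CH3:1]`. N5 carries a methyl group, C1, on one side and is double-bonded to C4 on the other. C4 bears one hydrogen and an oxygen, and that oxygen leads through a two-carbon chain to a free hydroxyl group. The chain and the hydroxyl group appear unchanged on both sides of the arrow.

In the product, `OCC[O+]=[CH:4][NH:5][CH2-:1]`, H1 has moved from the methyl carbon to its neighbour, the nitrogen. C1-H1 breaks and N5-H1 forms. As drawn, C1 is left as a methylene end with a negative formal charge. N5-C4 drops to a single bond, and the ether oxygen next to C4 takes up the double bond and a positive formal charge. The product is therefore drawn with separated charges, while the reactant has none.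

At the saddle point C1, N5 and H1 make up a three-membered ring, the hydrogen bridging two atoms that are already bonded to each other. C4 stands outside that ring, and so does N5-C4.

What does it cost to push a hydrogen across one bond in this way? And how does the answer depend on the level that is asked? The saddle point and the minima on both sides of it were optimised at B3LYP-D3(BJ)/def2-SVP, and the other levels are single points on those structures. On conventions: barriers are counted from the minimum at the reactant end of the path; unless something else is named they are given in electronic energy, in the gas phase, at B3LYP-D3(BJ)/def2-SVP.

For the climb to the three-membered ring, keeping the structures of the saddle point and of the minima on both sides as B3LYP-D3(BJ)/def2-SVP gave them, the barrier in electronic energy above the minimum at the reactant end of the path in the gas phase is 86.2 kcal/mol at B3LYP-D3(BJ)/def2-SVP, 86.2 kcal/mol at B3LYP/def2-SVP and 89.8 kcal/mol at M06-2X/def2-TZVP.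

The product side comes next. With the geometry's own level the calculation finds a reaction energy in electronic energy between the minima at the two ends of the path at B3LYP-D3(BJ)/def2-SVP in the gas phase that comes to 47.9 kcal/mol. Leaving out the dispersion term yields a reaction energy in electronic energy between the minima at the two ends of the path at B3LYP/def2-SVP//B3LYP-D3(BJ)/def2-SVP in the gas phase that comes to 47.8 kcal/mol. The third level returns a reaction energy in electronic energy between the minima at the two ends of the path at M06-2X/def2-TZVP//B3LYP-D3(BJ)/def2-SVP in the gas phase that comes to 52.1 kcal/mol.

Now the shifts in the barrier, in the same order. As for dispersion, at B3LYP-D3(BJ)/def2-SVP, in electronic energy, the D3(BJ) dispersion term moves the barrier, counted from the minimum at the reactant end of the path, by 0.0 kcal/mol, which counts as about the same. For the third level, set against B3LYP-D3(BJ)/def2-SVP, M06-2X/def2-TZVP//B3LYP-D3(BJ)/def2-SVP raises the barrier, counted from the minimum at the reactant end of the path, by 3.5 kcal/mol, both in electronic energy in the gas phase.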